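On the reactant side stand a ketene that bears a methylthio group on its terminal carbon and a six-membered cyclic enol ether whose ring oxygen sits next to the carbon-carbon double bond: `CS[CH:4]=[C:1]=O.C1CO[CH:3]=[CH:9]C1>>CS[C@@H:4]1[C:1](=O)[C@H:3]2OCCC[C@@H:9]12`. Two bonds form, C4-C9 and C1-C3, and they close a four-membered ring, a cyclobutanone fused to the oxygen ring. In the calculation, at the reactant end of the path the two partners lie side by side in one complex.

In e, and in the order reactant end of the path, transition state, product end, the labelled atoms bear these IAO charges, at B3LYP-D3(BJ)/def2-SVP: C4 -0.48, -0.39, -0.26; C1 0.43, 0.30, 0.38; C3 0.04, 0.06, 0.03; C9 -0.23, -0.11, -0.12. C1 is the central carbon of the ketene, the one that carries the carbonyl oxygen; among the labelled atoms C1 has become more negative by 0.13 e on the way to the transition state, more than any other. C9 is the alkene carbon of the enol ether that is joined to a ring methylene group and lies one atom away from the ring oxygen; on the way to the transition state C9 has become more positive by 0.12 e: the largest such shift among the labelled atoms.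

Again reactant end, transition state, product end of the path: the Wiberg orders (IAO basis, at B3LYP-D3(BJ)/def2-SVP) of the bonds that change: C4-C9 0.00, 0.18, 0.95; C1-C3 0.00, 0.57, 0.91; C4-C1 1.68, 1.38, 0.94; C3-C9 1.82, 1.26, 0.95. C1-C3 joins the carbonyl carbon of the ketene to the alkene carbon that bears the ring oxygen, while C4-C9 joins the sulfur-bearing carbon to the other alkene carbon; at the transition state C1-C3, which forms, has gone through 63% of its change in bond order, the most among the bonds that form or break, and C4-C9, which forms, through 19%, the least. Over the bonds that form or break (C4-C9 and C1-C3), and not over those that only change their order, the synchronicity at the transition state comes to 0.46; at 1 all of them would have gone through the same share of their change in bond order. Reactant end of the path, transition state, product end: in that order, the sum of the Wiberg orders of the changing bonds that end at one atom: C1 (C1-C3 and C4-C1): 1.68, 1.95, 1.85, the transition state's the highest of the three; C9 (C4-C9 and C3-C9): 1.82, 1.44, 1.90, the transition state's the lowest of the three. For the closure of the cyclobutanone ring the computed path shows a barrier of 27.4 kcal/mol in electronic energy above the separated molecules at ωB97M-V/def2-TZVP//B3LYP-D3(BJ)/def2-SVP in the gas phase.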